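`[Pd+:1](<-[P:5](C(C)(C)C)(C(C)(C)C)C)([c:4]1cnc(nc1Oc1c(cc(C#N)cc1C)C)Nc1ccc(cc1)C#N)<-[OH:2][B-:3](O)(O)[c:6]1ccc(cc1)F`

Start with what stays put: on both sides Pd1 holds P5, C4 of the pyrimidine ring and O2, and the cyanophenylamino and dimethylcyanophenoxy arms on that ring sit untouched.

`[Pd+:1](<-[P:5](C(C)(C)C)(C(C)(C)C)C)([c:4]1cnc(nc1Oc1c(cc(C#N)cc1C)C)Nc1ccc(cc1)C#N)<-[OH:2][B-:3](O)(O)[c:6]1ccc(cc1)F>>[Pd:1](<-[P:5](C)(C(C)(C)C)C(C)(C)C)(<-[OH:2][B:3](O)O)([c:4]1c(Oc2c(cc(cc2C)C#N)C)nc(nc1)Nc1ccc(cc1)C#N)[c:6]1ccc(F)cc1`

What happens here is a transmetalation from a bound boronate. Pd1 carries di-tert-butylmethylphosphine through P5. On the left, Pd1 is cationic and B3 is anionic, with O2, two further hydroxy groups and the fluorophenyl ring on it; on the right, neither carries a charge. The drawing leaves it out, but C6 bridges B3 and Pd1 from the start. Pd1-C6 forms and C6-B3 breaks. Behind both geometries and energies stands OrbMol v2 (a neural network potential).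

The forecaster, working from the drawing alone, saw a cationic palladium with an open site and an electron-rich carbon-boron bond at an anionic tetrahedral boron, and judged that the metal would pull the aryl across easily. It took C6 to be already leaning on the metal opposite P5, leaving the aryl little distance to travel, and it set aside the para fluorine as having little effect. For the saddle point it pictured Pd1, C6 and B3 sharing a three-centre arrangement, with O2 still bridging to close a small ring. The main cost, it reasoned, was the strain of that ring plus the loss of charge attraction as boron began to flatten, and this pointed to a modest barrier. It then argued that neutralising the separated charges in the gas phase and forming a strong metal-carbon bond would make the step clearly downhill, even with only a weak dative contact from boric acid through O2, opposite the strongly donating C4. The early contact between C6 and the metal led it to place that bond already fairly short at the saddle point, with the bond from C6 to boron only moderately stretched.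

Now the calculation, geometry first. At the transition state C6 stands opposite P5, and O2 opposite C4. I track the forming bond first, then the breaking one. Pd1-C6 is 2.37 Å before the step, 2.16 Å at the saddle point and 2.03 Å after the step. On the forming bond at the saddle point the forecaster gave 2.22 Å, which is 0.06 Å too long. C6-B3 is 1.65 Å before the step and 1.98 Å at the saddle. The guess for the breaking bond at the saddle point, 1.88 Å, lay 0.10 Å too short. Next come the bystanders at the metal and at boron. At the transition state the total of the angles between the oxygens at B3 comes to 342°; it is 329° before the step and 360° after the step. Before the step Pd1-O2 is 2.12 Å, at the saddle point 2.15 Å. The angle C4-Pd1-O2 reads 170° at the saddle point, against 175° before the step and 171° after the step. Pd1-C4 goes from 1.99 Å before the step to 1.99 Å in the transition structure and to 1.98 Å after the step. The potential stands in for ωB97M-V/def2-TZVPD.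

Now the energies. Counting starts at the starting minimum, in gas-phase electronic energy, except where stated. The step has to cross a barrier of 10.2 kcal/mol in electronic energy. The path started from a single starting conformer. The forecast of 9.0 kcal/mol for the barrier in electronic energy ended up 1.2 kcal/mol too low. Thermal terms give a free energy barrier of 9.0 kcal/mol at 298 K (low modes treated after Grimme). The end lies 3.1 kcal/mol below the start in electronic energy. The guess for end minus start in electronic energy, -20.0 kcal/mol, turned out 16.9 kcal/mol too low. The free energy of the step at 298 K comes to -5.5 kcal/mol. The end minimum carries a return barrier of 13.3 kcal/mol in electronic energy. No further arrangement of the groups round palladium was computed.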